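A: The forecaster could see the drawn step, `[CH2:1]=[CH:5][CH2:3][O:6][c:7]1c2ccccc2c(c[cH:8]1)Nn1cccc1>>[CH2:3]=[CH:5][CH2:1][C@@H:8]1C=C(c2ccccc2[C:7]1=[O:6])Nn1cccc1`, and it knew which bonds change. It could see no number of the calculation.

B: What can be read off the drawing?

A: C3-O6 breaks and C1-C8 forms. In the reactant O6 carries the allyl group through C3. In the product C8 carries it through C1, and C7 bears O6 as a carbonyl. As drawn, the step is a Claisen shift of an allyl aryl ether.

B: Where did the forecaster place the main cost?

A: The forecaster reasoned that the main cost would be the aromatic stabilisation lost in the oxygen-bearing ring. It expected that cost to be smaller than in a simple phenyl ether because the fused benzo ring should stay intact.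

B: And the nitrogen on that ring?

A: The forecaster thought that this nitrogen should donate into the ring and help the polarised transition state a little. It expected the pyrrolyl group on that nitrogen to weaken the donation. The forecaster assumed no outside help in the gas phase. It judged that the barrier should lie somewhat below that of a simple phenyl ether.

B: What shape did it give the transition state?

A: The forecaster pictured a dissociative transition state, with the carbon-oxygen bond breaking ahead of the new carbon-carbon bond forming. It expected the carbon-oxygen bond to be strongly stretched, while the forming bond should remain long. The forecaster reasoned that the reduced ring cost should make the transition state slightly earlier.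

B: So to the calculation. What are its terms?

A: Values are gas-phase electronic energy, measured from the reactant-side minimum. A neural network potential named OrbMol v2 gave the energies and geometries.

B: How do the two sides of the step compare?

A: This step carries a reaction energy of -2.7 kcal/mol from one end of the path to the other.

B: And how high is the climb?

A: The calculation arrives at a barrier that comes to 31.0 kcal/mol. The blind guess of 32.0 kcal/mol for the barrier was 1.0 kcal/mol too high. One starting conformer lies behind the barrier.

B: Now the bonds, beginning around C7.

A: GFN2-xTB gave the bond orders, of Wiberg's kind. The saddle point shows a C7-C8 bond order of 1.26 at the saddle point and an O6-C7 bond order of 1.41.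

B: And within the allyl group?

A: The same structure has a C5-C3 bond order of 1.43 and a C1-C5 bond order of 1.50.

B: What about the breaking bond?

A: There the computation finds a C3-O6 bond order of 0.37. The reactant shows C3-O6 measuring 1.44 Å at the start of the path, and the saddle point shows C3-O6 at 2.00 Å in the transition structure. The forecast of 2.00 Å for C3-O6 turned out right to the printed digit.

B: And C1-C8?

A: The saddle point has a C1-C8 bond order of 0.32. The product shows C1-C8 of length 1.55 Å at the end of the path, and the saddle point shows C1-C8 of length 2.20 Å at the saddle point. The guess of 2.32 Å for C1-C8 ended up 0.12 Å too long. The potential approximates ωB97M-V in def2-TZVPD. The energy of the saddle point was lowered by three tenths of a kcal/mol, a correction fitted to DFT on similar steps.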